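The bonds to be made and broken are carried by the labelled atoms of `[CH2:9]=[NH+:1][CH2-:3].COC(=O)C[C:8]#[CH:6]>>COC(=O)C[C:8]1=[CH:6][CH2:9][NH:1][CH2:3]1`. One reactant is a chain of three heavy atoms, C9, N1 and C3. N1 carries one hydrogen and a formal positive charge; it is double-bonded to C9 and single-bonded to C3. C9 and C3 each bear two hydrogens, and C3 carries a formal negative charge. The other reactant is a terminal alkyne that carries a methyl ester group. Its carbon-carbon triple bond lies between C6, which bears one hydrogen, and C8, which bears a methylene group; that methylene group links C8 to the ester group. The two carbon ends of the chain add across the triple bond: C9-C6 forms at the hydrogen-bearing alkyne carbon, and C3-C8 forms at the alkyne carbon that bears the substituent. In the same step C9-N1 drops to a single bond and C6-C8 drops to a double bond, and no bond breaks. The new ring of the product has five atoms, and N1 stands in it as an uncharged nitrogen bearing one hydrogen.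

We have computed 39 reactions of this reaction's class ourselves and counted them into a card (a summary in numbers, counted over reactions of one class); as drawn, each of them is a 1,3-dipolar cycloaddition of an azomethine ylide to an alkyne; all of them pair an azomethine ylide with a terminal alkyne; the card takes, of each reaction, the path that bonds the substituted carbon of the alkyne to an unsubstituted carbon end of the dipole; in all they have 7 to 11 non-hydrogen atoms. The setting: electronic energy, ωB97M-V/def2-TZVP//B3LYP-D3(BJ)/def2-SVP, the gas phase; a barrier is measured from the separated molecules. On the card the middle eight tenths of the barriers run from -2.4 kcal/mol to 1.9 kcal/mol, around a median of -0.1 kcal/mol; where a barrier bears a minus sign the saddle point lies below the separated molecules. Tried on its own members, each left out in turn, the median of the others misses the calculated barrier by 1.7 kcal/mol on the mean; 69% of these estimates lie within two kcal/mol. The other members' median gives this reaction -0.2 kcal/mol. Computed for this reaction itself, the barrier is 0.0 kcal/mol. Of the card's barriers eight in ten fill a range, and this one lies inside it. The estimate missed by 0.2 kcal/mol, too low; that is smaller than the card's mean error of 1.7 kcal/mol. The card tells the two forming bonds by their length: in each of its reactions the shorter one and the longer one; at the saddle point, for the shorter forming bond (C9-C6 here) the card's middle eight tenths run from 2.39 Å to 2.53 Å, the card's estimate is 2.51 Å, the calculated length 2.48 Å; for the longer forming bond (C3-C8 here) the card's middle eight tenths run from 2.51 Å to 2.66 Å, the card's estimate is 2.55 Å, the calculated length 2.53 Å.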